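Next to the metal I find an aryl carbon, an alkene carrying a methyl ester, and two further ligands. I write the step out. `[Pd:4]<-1(<-[C:6]2N(c3c(cc(C)cc3C)C)CCN2c2c(cc(C)cc2C)C)(<-[CH:3](=[CH2:2]1)C(=O)OC)([c:1]1cccc(c1N1C(=O)CN(CC)C1=S)Cl)[Br:5]>>[Pd:4]<-12(<-[c:1]3(c(N4C(CN(C4=S)CC)=O)c(cc[cH]13)Cl)[CH2:2][C@H:3]2C(OC)=O)([Br:5])<-[C:6]1N(c2c(cc(cc2C)C)C)CCN1c1c(cc(C)cc1C)C`

The step is the shift of an aryl carbon from palladium to a bound alkene. An arrow marks a ligand atom that lends electrons to the metal, and arrows from neighbouring carbons stand for one side-on hold. The neural network potential OrbMol v2 supplied both geometries and energies. I read the drawing from the metal outwards. C1 belongs to a benzene ring. The carbon beside C1 holds a nitrogen of a five-membered ring, and that ring carries a carbonyl, a thiocarbonyl and, on its other nitrogen, an ethyl group. The next carbon along holds chlorine. C2 is the methylene end of the alkene, and C3 holds the ester. In the starting complex Pd4 carries a dimesityl imidazolidinylidene carbene and bromide. The carbene carbon is C6, inside a five-membered ring with two nitrogens, and the bromide is Br5.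

Which bonds take part? As drawn, C1-C2 forms, Pd4-C2 breaks, Pd4-C1 loosens, C3-C2 drops from a double to a single bond and Pd4-C3 turns from an arrow into a single bond. In the final drawing C2 is a methylene between the benzene ring and C3, and C3 holds the metal, the ester and a hydrogen.

The drawing leaves some things open. How do the ligands stand around the metal? At the start C1 stands across Pd4 from Br5, at the end C3 from C6, and no rearranged form was computed. How is the alkene set at the start? At the start the alkene already lies in the plane of the other ligands, and the cost of turning it from an upright form is not counted. What ties the benzene ring to the metal at the end? At the end the ring that moved is held side-on by Pd4, through C1 and a neighbouring carbon, drawn as two arrows.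

Now I walk through the geometry, starting with the new bond. Before the step C1-C2 is 2.73 Å, at the saddle point 1.96 Å, after the step 1.51 Å. Next I check the metal and the aryl carbon. Pd4-C1 passes from 2.03 Å before the step to 2.13 Å at the transition state. Then I turn to the methylene end of the alkene. Pd4-C2 reads 2.31 Å at the saddle, against 2.37 Å before the step and 2.79 Å after the step. C3-C2 moves from 1.35 Å through 1.43 Å at the saddle point to 1.52 Å. Pd4-C3 passes from 2.11 Å at the saddle point to 2.08 Å after the step. The carbene and the bromide take part as well. Pd4-C6 passes from 2.02 Å through 2.08 Å at the saddle to 2.13 Å. Pd4-Br5 goes from 2.53 Å before the step to 2.48 Å in the transition state and to 2.44 Å after the step. At the saddle point the angle C6-Pd4-Br5 comes to 92°; it is 90° before the step and 88° after the step.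

OrbMol v2 approximates ωB97M-V/def2-TZVPD; a small network trained at that level on similar steps corrected its electronic energies. Now I read the energies. Gas-phase electronic energy is meant, counted from the first minimum. I find a climb of 11.1 kcal/mol to the saddle point. One initial conformer stands behind the barrier. The profile also holds an activation barrier of 21.7 kcal/mol for the way back. Counted from the start, the final form is 10.6 kcal/mol lower.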